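Start with the groups on and beside the reacting atoms in this reaction: `FC(F)(F)[C:3]([CH:1]=[CH2:6])=[O:9].C1C[CH:5]=[CH:7]O1>>FC(F)(F)[C:3]1=[CH:1][CH2:6][C@@H:5]2CCO[C@@H:7]2[O:9]1`. As drawn, from left to right, this step is a hetero-Diels-Alder reaction of a heterodiene with an alkene. In the ketone `[CH2:6]=[CH:1][C:3](=[O:9])C(F)(F)F`, the carbonyl carbon C3 carries a trifluoromethyl group on one side and a vinyl group on the other, and the carbonyl oxygen is O9. The vinyl group is made of C1 and C6: C1 bears one hydrogen and is bonded to C3, while C6 is a methylene end with two hydrogens. The other molecule, `[CH:5]1=[CH:7]OCC1`, is a dihydrofuran, a five-membered ring with one ring oxygen and one carbon-carbon double bond, C5-C7. Each of those two carbons bears one hydrogen; C7 is bonded directly to the ring oxygen, and C5 to a ring methylene. The heterodiene is the four-atom chain O9, C3, C1, C6, and the alkene is C5-C7. Two bonds form between the molecules. C6-C5 forms between the methylene end and the ring carbon beside the ring methylene. O9-C7 forms between the carbonyl oxygen and the ring carbon that holds the ring oxygen. No bond breaks as drawn. C3-O9 drops to a single bond, C6-C1 drops to a single bond, C5-C7 drops to a single bond, and C1-C3 rises to a double bond. At the saddle point the reacting atoms form a ring of six atoms, exo in shape. The product `FC(F)(F)[C:3]1=[CH:1][CH2:6][C@@H:5]2CCO[C@@H:7]2[O:9]1` has a new six-membered ring holding O9, fused to the five-membered ring along C5-C7. In it C3 bears the trifluoromethyl group and O9, C6 is a methylene between C1 and C5, and C7 bears two oxygens and one hydrogen. Counted from the separated molecules: electronic energies, gas phase, geometries from B3LYP-D3(BJ)/def2-SVP throughout. The barrier of this step: 6.6 kcal/mol at B3LYP-D3(BJ)/def2-SVP; 9.8 kcal/mol at B3LYP-D3(BJ)/def2-TZVP; the move, +3.2 kcal/mol. Over 153 steps of the class, computed alike, that change has a median of +3.8 kcal/mol; its middle eight tenths run from +3.0 kcal/mol to +4.5 kcal/mol: this step lies inside that span. What to allow for on a next step of this class computed alike: 0.8 kcal/mol around the barrier at B3LYP-D3(BJ)/def2-SVP with the class's median added, as in eight of ten or more of these steps. Held against this step: the sum, 10.4 kcal/mol, lies 0.6 kcal/mol from the barrier at B3LYP-D3(BJ)/def2-TZVP, 9.8 kcal/mol: inside the allowance.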